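Which bonds change in the step `CC(C)[C:9](=[O:2])[Si:4](C)(C)C>>CC(C)[C:9][O:2][Si:4](C)(C)C`, and what barrier does the calculation give for it?

Si4-O2 has to be made and Si4-C9 has to be broken. As drawn, from left to right, this step is a 1,2-shift of silicon from carbon to oxygen in an acylsilane.

The reactant is a neutral open-chain molecule with no ring and no formal charge. Its reacting centre is the carbonyl carbon C9, which has three neighbours: O2 through a double bond, Si4 through a single bond, and the central carbon of an isopropyl group through a single bond. C9 bears no hydrogen. O2 is a terminal oxygen, and C9 is its sole neighbour. Si4 has four neighbours, namely C9 and three methyl groups, and these three methyl groups complete a trimethylsilyl group attached directly to the carbonyl carbon. The isopropyl group consists of one carbon bearing a hydrogen and two methyl groups. Neither this group nor the methyl groups on Si4 have a bond that changes as drawn, and no hydrogen changes place. The migrating atom is Si4, which carries its three methyl groups from C9 to O2, the other atom of the carbonyl group. C9 and O2 remain bonded to each other, and C9-O2 drops to a single bond. The product is a neutral carbene: Si4-O2 is the new bond, O2 now bears C9 and Si4, and C9 now bears O2 and the isopropyl carbon as its two neighbours, with no formal charge drawn.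

On geometries from B3LYP-D3(BJ)/def2-SVP throughout: electronic energies in the gas phase, with barriers from the reactant at its lowest located minimum. 37.6 kcal/mol at B3LYP-D3(BJ)/def2-SVP, 33.7 kcal/mol at B3LYP-D3(BJ)/def2-TZVP: this step's barrier moves by -3.9 kcal/mol between the two. In its class, 43 steps computed alike, the same change comes to -3.6 kcal/mol in the median and to between -3.9 kcal/mol and -3.2 kcal/mol in eight of ten: this step lies at the lower edge of that span. Add the class's median to a barrier at B3LYP-D3(BJ)/def2-SVP: in eight of ten or more of these steps the sum lay within 0.4 kcal/mol of the barrier at B3LYP-D3(BJ)/def2-TZVP; on a next step of the class allow for as much. For this step too the sum came within the allowance: 34.0 kcal/mol, 0.3 kcal/mol from its barrier at B3LYP-D3(BJ)/def2-TZVP; without the median added the miss is 3.9 kcal/mol; this step is itself among the 43 steps counted.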